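`COC(=O)[C:5](=[CH2:6])[CH2:1][CH2:2][C:9](C(F)(F)F)=[CH2:7]`

Which groups sit on the reacting atoms? An ester group sits on C5 and a trifluoromethyl group on C9. C5 also carries the methylene end C6 by a double bond, and C9 carries the methylene end C7 in the same way. C1 and C2 are the two methylene carbons of the chain that links C5 to C9.

What does the step do to this chain? It is drawn as `COC(=O)[C:5](=[CH2:6])[CH2:1][CH2:2][C:9](C(F)(F)F)=[CH2:7]>>COC(=O)[C:5]([CH2:6][CH2:7][C:9](C(F)(F)F)=[CH2:2])=[CH2:1]`. C1-C2 breaks and the new bond C6-C7 forms. C5-C1 rises to a double bond and C2-C9 rises to a double bond, while C6-C5 drops to a single bond and C9-C7 drops to a single bond.

As drawn, from left to right, this step is a Cope rearrangement.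

The molecules on the two sides of this step are the same, though atoms have changed places: the step is degenerate.

What might one expect from these structures alone? At the transition state the reacting atoms form a ring of six atoms, a boat. The forecaster reasoned that identical sides should put the transition state at the centre of the path. It reasoned that the two bonds should change together, in one stage with no intermediate. The forecaster expected the ester on C5 and the trifluoromethyl group on C9 to lower the barrier by stabilising radical character at those carbons. It expected the boat to raise the barrier again through eclipsing of the two halves and an unfavourable orbital interaction between C5 and C9. The forecaster concluded from these two effects what the barrier should be.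

Now the path itself. Unless something else is named, barriers are counted from the minimum at the reactant end of the path and given in electronic energy, in the gas phase, at B3LYP-D3(BJ)/def2-SVP. The bond orders are of Wiberg's kind, in the IAO basis and the charges are IAO charges. How far apart are C6 and C7, and how long is C1-C2, near the start of the stretch?  3% into the stretch of the path in which the bonds change, the electronic energy at B3LYP-D3(BJ)/def2-SVP in the gas phase stands at 17.0 kcal/mol above the minimum at the reactant end of the path; C6-C7 is 2.58 Å long (bond order 0.05), C1-C2 is 1.63 Å long (0.92).

Where does the transition state lie? The transition state comes at 50% of the stretch of the path in which the bonds change. The blind forecast that the transition state would be central holds: the two forming and breaking bonds have made 50% of their change in bond order at the transition state, on average: by that measure (under 40% early, over 60% late) it is central; where it lies on the way, in per cent of the stretch, is another measure. For C6-C7 and C1-C2 at that point, 50% into the stretch of the path in which the bonds change, the electronic energy at B3LYP-D3(BJ)/def2-SVP in the gas phase stands at 37.1 kcal/mol above the minimum at the reactant end of the path; C6-C7 is 2.13 Å long (bond order 0.45), C1-C2 is 2.12 Å long (0.46). From the point at 50% of that stretch the energy has 37.8 kcal/mol yet to fall to the minimum at the product end of the path. Next comes a reaction energy of -0.7 kcal/mol in electronic energy between the minima at the two ends of the path at B3LYP-D3(BJ)/def2-SVP in the gas phase.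

How high is the barrier? The calculation gives a barrier of 43.4 kcal/mol in electronic energy above the minimum at the reactant end of the path at ωB97M-V/def2-TZVP//B3LYP-D3(BJ)/def2-SVP in the gas phase. Beside it stands a barrier of 37.1 kcal/mol in electronic energy above the minimum at the reactant end of the path at B3LYP-D3(BJ)/def2-SVP in the gas phase. The blind forecast of 38.0 kcal/mol for the barrier in electronic energy above the minimum at the reactant end of the path at B3LYP-D3(BJ)/def2-SVP in the gas phase proved 0.9 kcal/mol too high, which counts as a hit.

Do C6-C7 and C1-C2 change together or one after the other? C6-C7 has made half of its change by 53% of the stretch of the path in which the bonds change, and C1-C2 has made half of its change by 48% of that stretch. The blind forecast that the two bonds would change together along the path is left without a verdict here. As for the number of stages, the forecast that the path would run in one stage holds: along the path the bonds change in one stage.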